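A discussion of this cycloaddition begins with the frontier orbitals, and for that the two molecules need names: partner A is `[N-:6]=[N+:2]=[N:3]c1ccc(C(F)(F)F)cc1`, which bears N2, N3 and N6, and partner B is `C/[CH:7]=[CH:8]/[N+](=O)[O-]`, which bears C7 and C8. The calculation places the HOMO of partner A at -6.8 eV at B3LYP-D3(BJ)/def2-SVP and the LUMO of partner B at -2.4 eV at B3LYP-D3(BJ)/def2-SVP. For the opposite pairing it has the HOMO of partner B at -8.0 eV at B3LYP-D3(BJ)/def2-SVP and the LUMO of partner A at -1.7 eV at B3LYP-D3(BJ)/def2-SVP. Which pairing lies closer in energy? The gap from the HOMO of partner B to the LUMO of partner A at B3LYP-D3(BJ)/def2-SVP, 6.3 eV, is larger than the gap from the HOMO of partner A to the LUMO of partner B at B3LYP-D3(BJ)/def2-SVP, 4.4 eV.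

The drawn structures set out what has to happen. Partner A is an aryl azide whose ring carries a trifluoromethyl group opposite the azide; N3 is the nitrogen bound to the ring, N2 the central one and N6 the terminal one. Partner B is an alkene with a methyl group on C7 and a nitro group on C8. In the product a five-membered ring has closed. N3-C7 forms and N6-C8 forms, while C7-C8 and N2-N3 each drop to a single bond. The aryl-bearing nitrogen thus ends up next to the methyl-bearing carbon, and the terminal nitrogen next to the carbon with the nitro group. Two questions stay open in the drawing. Do the two new bonds close in one event or in sequence? And how far has each come at the saddle point?

On the course of events, the path runs in one stage, and along the path N3-C7 and N6-C8 change together. The optimised saddle point shows that N6-C8 at the transition state, 2.17 Å, is longer than N3-C7, 2.09 Å. For reference, the ring once closed has N3-C7 at 1.47 Å at the product end of the path and N6-C8 at 1.48 Å. Distances alone leave the second question unsettled, and bond orders are needed; charges are IAO charges and bond orders are Wiberg bond orders in the IAO basis, at B3LYP-D3(BJ)/def2-SVP. By that count, the bond order of N3-C7 at the transition state, 0.35, and that of N6-C8, 0.34, are about the same. Within the partners themselves, the same structure has a C7-C8 bond order of 1.46 at the transition state and an N6-N2 bond order of 2.12. As to where the structure lies between the two ends, the two forming bonds have made 36% of their change in bond order on average, and the saddle point is early.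

What does it cost to bring each partner into the shape it has there? A convention is required at this point: unless something else is named, an energy here is an electronic energy at ωB97M-V/def2-TZVP on geometries from B3LYP-D3(BJ)/def2-SVP in the gas phase, and a barrier is counted from the complex of the two partners. The decomposition shows that the electronic distortion energy of partner B at B3LYP-D3(BJ)/def2-SVP in the gas phase, 8.6 kcal/mol, is smaller than that of partner A, 20.5 kcal/mol. Set against these costs is an electronic interaction energy of -16.3 kcal/mol between the two distorted partners at the transition state at B3LYP-D3(BJ)/def2-SVP in the gas phase. What this one case shows goes as far as that division between the partners; its source within either molecule is left open.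

There remain the height of the climb and its end point. The ring closure ends with a reaction energy of -19.3 kcal/mol in electronic energy between the minima at the two ends of the path at ωB97M-V/def2-TZVP//B3LYP-D3(BJ)/def2-SVP in the gas phase. To reach the saddle point, the computed path requires a barrier in electronic energy above the complex of the two partners at ωB97M-V/def2-TZVP//B3LYP-D3(BJ)/def2-SVP in the gas phase that comes to 26.9 kcal/mol.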